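Begin at the far end of `Fc1ccc(Nc2ncnc3s[c:3]([NH:7][C:4](=[O:1])[CH:6]4CCCC4)[cH:5]c23)cc1Cl`, with a benzene ring carrying fluorine and chlorine on neighbouring carbons. An amine nitrogen links this ring to the pyrimidine half of a fused system, whose other half is a thiophene ring. In that thiophene, C3 stands between the ring sulfur and C5, and it carries N7. This nitrogen holds H7 and the carbonyl carbon C4, and C4 holds O1 and C6, the methine of a cyclopentyl group. The moving part is C4-N7. The motion is a rotation around the carbon-nitrogen bond in an N-aryl amide. All the computed values here come from a single source. A neural network potential named OrbMol v2 supplied both geometries and energies. A forecast from the drawing alone came first.

The forecaster read C4-N7 as the partial double bond of a secondary amide, whose rotation broke the overlap between the nitrogen lone pair and the carbonyl. It took the start for the global preference, with C3 on the O1 side, the fused ring in the amide plane, and a favourable contact to O1 from the ring sulfur or the C5 hydrogen. At the end, it reasoned, the fused ring stood beside C6, and that clash twisted the ring, lost the contact and worsened the dipole alignment, placing the end above the start by rather more than in a simple anilide. It judged the barrier lower than in an alkyl amide, as the lone pair was already shared with the electron-poor ring system and could stay delocalised into it at the transition state. The gas phase, it added, offered the polar planar form no stabilising surroundings. Finally, it pictured the axis losing its double-bond character and lengthening, with the retained conjugation to the ring changing this little.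

The calculation follows. Before the turn C3 stands on the side of O1, and after the turn H7 does. The torsion angle O1-C4-N7-H7 moves from about 180° before the turn to 72° in the transition state and to about 0° after the turn. The torsion O1-C4-N7-C3 moves from about 5° through -60° at the saddle point to about 180°. At the saddle point both groups on N7 lean toward O1, one on each face of the carbonyl plane. C4-N7 runs from 1.38 Å through 1.46 Å at the saddle point to 1.38 Å. The forecast of 1.44 Å for the axis at the transition state came out 0.02 Å too short. At the transition state the sum of the three bond angles at N7 comes to about 340°; it is 360° before the turn and 360° after the turn. C4-O1 runs from 1.21 Å through 1.20 Å in the transition structure to 1.21 Å. Before the turn C4-C6 is 1.52 Å, at the transition state 1.51 Å, after the turn 1.51 Å. The twist about N7-C3 (zero when flat) is about 5° before the turn, about 5° in the transition structure and about 75° after the turn. A turn about N7-C3 comes with the motion. The potential stands in for ωB97M-V with def2-TZVPD. The energies come next.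

Gas-phase electronic energy is meant, counted from the first minimum, except where stated. The turn costs a 16.8 kcal/mol barrier in electronic energy. The path started from a single initial conformer. The guess for the barrier in electronic energy, 16.0 kcal/mol, proved 0.8 kcal/mol too low. The step ends 3.0 kcal/mol above its start in electronic energy. On the end minus the start in electronic energy the forecaster said 3.5 kcal/mol, which is 0.5 kcal/mol too high. The profile also holds a barrier of 13.8 kcal/mol in electronic energy for the way back. Thermal corrections give 16.4 kcal/mol as the free energy of activation at 298 K (low modes after Grimme). In free energy at 298 K the end lies at 3.1 kcal/mol against the start. Just one of the two paths over the top was calculated.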